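`COC(OC)/C(C)=[C:1]1/[CH2:5][C:4](=O)[O:6]1`

A methyl group and a dimethoxymethyl group sit on the outer carbon of the double bond at C1 in `COC(OC)/C(C)=[C:1]1/[CH2:5][C:4](=O)[O:6]1`. That double bond lies outside a four-membered ring. The ring atoms are C1, the methylene carbon C5, the carbonyl carbon C4 and the oxygen O6. C4 and O6 form an ester link inside the ring, and O6 closes the ring back to C1.

Which bonds can go? Two cuts across this ring are possible, and each removes a pair of opposite ring bonds.

The loss of a ketene runs as `COC(OC)/C(C)=[C:1]1/[CH2:5][C:4](=O)[O:6]1>>COC(OC)C(C)=[C:1]=[O:6].O=[C:4]=[CH2:5]`. Here C5-C1 and C4-O6 break. C5-C4 rises to a double bond in the parent ketene, and O6-C1 rises to a double bond in the substituted ketene.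

The loss of carbon dioxide runs as `COC(OC)/C(C)=[C:1]1/[CH2:5][C:4](=O)[O:6]1>>COC(OC)C(C)=[C:1]=[CH2:5].O=[C:4]=[O:6]`. Here C5-C4 and O6-C1 break. C5-C1 rises to a double bond in the allene, and C4-O6 rises to a double bond in carbon dioxide. In both products the outer double bond at C1 survives, and C1 stands at the centre of two cumulated double bonds.

What might one anticipate from the drawing alone? The forecaster reasoned that a lone pair on O6 could push into a carbonyl on the ketene path. It reasoned, mistakenly, that the outer double bond would pass its electrons into the new double bond at C1, when in fact the outer bond keeps them and stays double in the ketene. The forecaster thought that this pseudopericyclic flow would escape the strict orbital constraints of a four-centre cleavage. The other path would have to break O6-C1, expected to be a strong bond to a trigonal carbon. The forecaster judged that this path would have no comparable relay of lone pairs and would behave as a forbidden four-centre cleavage. The forecaster reasoned that the methyl and dimethoxymethyl groups would stabilise the developing ketene at C1 and do little for a central allene carbon. The forecaster expected that the loss of a ketene path would have the lower barrier. It guessed a clear gap between the two.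

For the energies from here on, barriers are counted from the reactant at its lowest located minimum; unless something else is named they are given in electronic energy, in the gas phase, at ωB97M-V/def2-TZVP//B3LYP-D3(BJ)/def2-SVP. Concerning the order of the two barriers, the blind forecast that the loss of a ketene path would have the lower barrier does not hold: the barrier in electronic energy above the reactant at its lowest located minimum at ωB97M-V/def2-TZVP//B3LYP-D3(BJ)/def2-SVP in the gas phase on the loss of a ketene path, 53.1 kcal/mol, is higher than that on the loss of carbon dioxide path, 51.3 kcal/mol. The blind forecast of 12.0 kcal/mol for the gap by which the loss of a ketene path would lie below the other, both barriers taken in electronic energy above the reactant at its lowest located minimum at ωB97M-V/def2-TZVP//B3LYP-D3(BJ)/def2-SVP in the gas phase, came out 13.8 kcal/mol too large.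

How far has each ring come apart at its transition state? For the progress of the bonds and for the charges below, the bond orders are of Wiberg's kind, in the IAO basis and the charges are IAO charges, at B3LYP-D3(BJ)/def2-SVP. The calculation locates a saddle point with lengths of 1.66 Å for C5-C1 and 2.43 Å for C4-O6 at the transition state of the loss of a ketene path. At the transition state of the loss of a ketene path, C4-O6 is further along than C5-C1, and the transition state of the loss of a ketene path is central.

The rival saddle point has lengths of 1.78 Å for C5-C4 and 2.17 Å for O6-C1 at the transition state of the loss of carbon dioxide path. At the transition state of the loss of carbon dioxide path, C5-C4 is less advanced than O6-C1, and the transition state of the loss of carbon dioxide path is late.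

How do the two paths stand in energy? Side by side, the barrier in electronic energy above the reactant at its lowest located minimum at ωB97M-V/def2-TZVP//B3LYP-D3(BJ)/def2-SVP in the gas phase of the loss of carbon dioxide path lies 1.8 kcal/mol below that of the loss of a ketene path. The loss of carbon dioxide path is favoured over the loss of a ketene path, of the paths computed. With the energies taken at the level of the geometries, the barrier in electronic energy above the reactant at its lowest located minimum at B3LYP-D3(BJ)/def2-SVP in the gas phase on the loss of a ketene path, 51.5 kcal/mol, is higher than that on the loss of carbon dioxide path, 47.2 kcal/mol. For the products of each path, the reaction energy in electronic energy between the separate, relaxed molecules of the two sides at ωB97M-V/def2-TZVP//B3LYP-D3(BJ)/def2-SVP in the gas phase on the loss of a ketene path, 30.4 kcal/mol, is higher than that on the loss of carbon dioxide path, 1.6 kcal/mol.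

Where does the charge sit at the two saddle points? Start at the methylene carbon: the charge on C5 at the transition state of the loss of carbon dioxide path, -0.40 e, is more negative than that at the transition state of the loss of a ketene path, -0.35 e. Its ring neighbour, the carbonyl carbon, comes next: the charge on C4 at the transition state of the loss of a ketene path, 0.56 e, is more negative than that at the transition state of the loss of carbon dioxide path, 0.59 e. Then comes the atom with the outer double bond: the charge on C1 at the transition state of the loss of a ketene path, 0.28 e, is more positive than that at the transition state of the loss of carbon dioxide path, 0.22 e.

Does the charge on C1 go along with the barrier here?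

In this pair the lower barrier in electronic energy above the reactant at its lowest located minimum at ωB97M-V/def2-TZVP//B3LYP-D3(BJ)/def2-SVP in the gas phase goes with the less positive charge on C1 at the transition state.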